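Student: What becomes of this phenyl-bearing ring and this alkyne when the two are drawn as reacting partners?

Tutor: Let us start with the groups on and beside the reacting atoms, as drawn here: `c1ccc(-[c:9]2nc[cH:4][n:6][n:1]2)cc1.CC[C:3]#[CH:8]>>CC[c:3]1[c:9](-c2ccccc2)nc[cH:4][cH:8]1.[N:6]#[N:1]`. In the ring, C9 bears the phenyl group and has two nitrogen neighbours, N1 and an unlabelled ring nitrogen. C4 bears a hydrogen, and its ring neighbours are N6 and an unlabelled carbon that bears a hydrogen of its own. N1 and N6 are bonded to each other and carry no group. On the alkyne, C3 bears the ethyl group and C8 bears a hydrogen.

As drawn, from left to right, this step is a Diels-Alder reaction of a triazine or pyridazine with an alkyne in which dinitrogen leaves in the same kinetic step. From the saddle point the path followed at this level leads down to the aromatic ring and dinitrogen and passes the bicyclic adduct's geometry without stopping at a minimum.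

Now the molecules, one by one. On the left, `c1ccc(-c2nccnn2)cc1` is a six-membered ring of three nitrogens and three carbons, a triazine with one phenyl group. Its partner `C#CCC` is a terminal alkyne, a chain of four carbons with the triple bond at one end. On the right, `CCc1cccnc1-c1ccccc1` is a pyridine, a six-membered ring with one nitrogen, carrying a phenyl group and an ethyl group. The other product, `N#N`, is a molecule of two nitrogen atoms and nothing else.

Now the bonds. C9-C3 and C4-C8 are new on the product side, and C9-N1 and N6-C4 are gone. N1-N6 stands as the triple bond of the departing molecule, and C3-C8 is a ring bond of the pyridine. The new ring runs from the unlabelled nitrogen through C9, C3, C8, C4 and the unlabelled carbon back to that nitrogen.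

All energies are electronic energies in the gas phase; one set of geometries, optimised at B3LYP-D3(BJ)/def2-SVP, serves both levels; reaction energies are differences between the separate, relaxed molecules of the two sides. This step's reaction energy is -86.6 kcal/mol at B3LYP/def2-SVP and -91.9 kcal/mol at B3LYP-D3(BJ)/def2-SVP, a shift of -5.3 kcal/mol. In this class, with 156 steps counted, the median shift is -3.9 kcal/mol and eight of ten fall between -5.6 kcal/mol and -2.8 kcal/mol; this step, one of those counted, lies inside that span. With a further step of this class in hand, its reaction energy at B3LYP/def2-SVP less 3.9 kcal/mol stands for the one at B3LYP-D3(BJ)/def2-SVP, with a margin of 1.7 kcal/mol, that span's farthest reach from its median; the margin tells how well the one level can stand in for the other in this class, not how accurate either is. This step by the rule: -86.6 kcal/mol less 3.9 kcal/mol comes to -90.5 kcal/mol, where B3LYP-D3(BJ)/def2-SVP gives -91.9 kcal/mol, 1.4 kcal/mol away, inside the margin.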